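In `c1([C@@H](N2[C@H]([N:3](C)C)N3C(=O)/C(C[C@H]3C2=O)=C/N(C)C)C)ccccc1.[CH3:9][Br:8]>>CN(/C=C1/C(=O)N2[C@@H](C1)C(=O)N([C@H](c1ccccc1)C)[C@@H]2[N+:3](C)(C)[CH3:9])C.[Br-:8]`, the bond N3-C9 has to be made and the bond C9-Br8 has to be broken. The change drawn is a substitution of halide by a tertiary amine. In the substrate N3 carries two methyl groups and a ring carbon; in the product it carries three methyl groups and a formal positive charge, and Br8 stands apart as bromide. One saddle point lies between these two pictures, and its barrier can be quoted as several different numbers, all correct. How high is it, in which kind of energy, and counted from which zero? Throughout, barriers count from the separate molecules, as gas-phase electronic energy, except where stated. The neural network potential OrbMol v2 yielded the coordinates and energies. For the step as drawn, the computation finds a 25.3 kcal/mol barrier above the isolated molecules, in electronic energy. What becomes of this number when bare electronic energy gives way to free energy? The treatment of low modes after Grimme gives each vibration an entropy between that of a harmonic oscillator and that of a free rotor, closer to the rotor the softer the vibration, and keeps zero-point energy and enthalpy harmonic. With that treatment the step shows a 38.3 kcal/mol barrier above the separated molecules, in free energy (298 K and 1 atm, Grimme's treatment of low modes). Free energy in place of electronic energy raises the barrier measured from the separate molecules by 13.0 kcal/mol. The zero is open to choice as well. The two partners also form a minimum of their own on the reactant side, and a count can begin there. That minimum gives the step a 30.1 kcal/mol barrier above the partners' complex, in electronic energy. Counting from the complex of the two partners instead of the separated molecules adds 4.8 kcal/mol to the electronic barrier. The same minimum gives the step a 32.5 kcal/mol barrier above the two partners' complex, in free energy. The path began from a single starting conformer. The potential aims to copy ωB97M-V with def2-TZVPD.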